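How high is the barrier when this azomethine ylide meets the alkyne, and how far have the new bonds come at the transition state?

Let us begin with what the forecaster could see, and what it could not. It had the two structures, the bonds that change, the level and the medium, and the results of the calculation were hidden from it. You and I can start from the same place, with the reaction as drawn: `C/[N+:7]([CH2-:6])=[CH:8]/C.c1cncc([C:2]#[CH:9])c1>>C[N:7]1[CH2:6][CH:9]=[C:2](c2cccnc2)[C@@H:8]1C`.

As drawn, from left to right, this step is a 1,3-dipolar cycloaddition of an azomethine ylide to an alkyne.

Partner A is `[CH2-:6]/[N+:7](C)=[CH:8]\C`, which bears C6, N7 and C8, and partner B is `[CH:9]#[C:2]c1cccnc1`, which bears C2 and C9.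

Take the structures slowly. In partner A, N7 stands between C6 and C8 and also carries a methyl group. N7 has the formal positive charge and is drawn double to C8. C6 is a methylene end with the formal negative charge, and C8 carries a methyl group of its own. In partner B, C2 and C9 are joined by the triple bond. C2 carries the pyridyl ring, and C9 is the terminal carbon.

Now look across the arrow. Two bonds form, C8-C2 and C6-C9, and each end of the unit C6, N7, C8 reaches one alkyne carbon. Count the atoms of the new ring: N7, C6, C9, C2 and C8, five in all. C2-C9 is drawn as a double bond in that ring, and C8-N7 drops to a single bond. The methyl groups stay where they were, and the pyridyl ring stays on C2.

From these structures alone, the forecaster reasoned that the ylide was a high-lying, electron-rich dipole. It expected the pyridyl group to lower the empty orbital of the alkyne and to polarize it. The main interaction should then be donation from the ylide into the alkyne. The forecaster judged the unsubstituted C6 to be the more nucleophilic end of the ylide. It judged the terminal C9 to be the more electrophilic alkyne carbon, since negative charge arriving there would be pushed onto C2 beside the pyridyl ring. It expected C6-C9 to be the shorter forming bond at the transition state; it expected C8-C2 to be the longer one because that bond would join two substituted carbons. A reactive dipole and an electron-poor alkyne should meet over a low barrier. The forecaster reasoned that a low barrier and a strongly exothermic reaction should place the transition state early, with both forming bonds still long.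

With that in hand, we turn to the calculation and take its results one at a time. Here the level is PBE0-D3(BJ)/def2-TZVP//B3LYP-D3(BJ)/def2-SVP in the gas phase, energies are told in electronic energy and a barrier is measured from the complex of the two partners, save where something else is named.

For the step as a whole, the calculation gives a reaction energy that comes to -81.6 kcal/mol in electronic energy between the minima at the two ends of the path at PBE0-D3(BJ)/def2-TZVP//B3LYP-D3(BJ)/def2-SVP in the gas phase.

Then comes the height you asked about. The computed path has a barrier of 3.0 kcal/mol in electronic energy above the complex of the two partners at PBE0-D3(BJ)/def2-TZVP//B3LYP-D3(BJ)/def2-SVP in the gas phase. The blind forecast of 10.0 kcal/mol for the barrier in electronic energy above the complex of the two partners at PBE0-D3(BJ)/def2-TZVP//B3LYP-D3(BJ)/def2-SVP in the gas phase proved 7.0 kcal/mol too high.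

What does the saddle point look like? The optimised structure has C6-C9 at 2.36 Å at the transition state. The forecast of 2.20 Å for C6-C9 proved 0.16 Å too short. The other forming bond stands with C8-C2 at 2.69 Å. The forecast of 2.50 Å for C8-C2 proved 0.19 Å too short. In the finished ring the calculation has C6-C9 at 1.50 Å at the product end of the path and C8-C2 at 1.52 Å.

Turn now from geometry to the separate partners. Partner A has the HOMO of partner A at -4.1 eV at B3LYP-D3(BJ)/def2-SVP and the LUMO of partner A at 0.2 eV at B3LYP-D3(BJ)/def2-SVP. Partner B has the HOMO of partner B at -6.9 eV at B3LYP-D3(BJ)/def2-SVP and the LUMO of partner B at -1.5 eV at B3LYP-D3(BJ)/def2-SVP. The gap from the HOMO of partner B to the LUMO of partner A at B3LYP-D3(BJ)/def2-SVP, 7.1 eV, is larger than the gap from the HOMO of partner A to the LUMO of partner B at B3LYP-D3(BJ)/def2-SVP, 2.6 eV.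

For the bonds themselves we need a measure. The charges are IAO charges and the bond orders are of Wiberg's kind, in the IAO basis, at B3LYP-D3(BJ)/def2-SVP. The forming bonds show a C6-C9 bond order of 0.27 at the transition state and a C8-C2 bond order of 0.14. Inside the partners the calculation has a C8-N7 bond order of 1.38, a C2-C9 bond order of 2.56 and a C6-N7 bond order of 1.29.

Where has the charge gone by then? Partner A has given up 0.23 e of charge at the transition state, and partner B has taken up 0.23 e of charge at the transition state. At the ends of the ylide, C6 starts with -0.41 e on C6 at the reactant end of the path and stands with -0.31 e on C6 at the transition state. C8 starts with -0.16 e on C8 at the reactant end of the path and stands with -0.10 e on C8 at the transition state.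

That leaves the course of the path and the position of the saddle point on it. The path runs in two stages through a single transition state, with no minimum between them. Along the path C6-C9 changes before C8-C2. C6-C9 stands at 23% of its change in bond order at the transition state, and C8-C2 stands at 12% of its change in bond order. The two forming bonds have made 18% of their change in bond order on average. The blind forecast that the transition state would be early holds: this is an early transition state.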